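`C[N+:8]([B-:4](F)(F)[CH2:3][C:7](c1c(F)c(F)c(F)c(F)c1F)=[CH2:9])=[CH2:6]`

You have two bonds to settle here: C9-C6 has to be made and C3-B4 has to be broken in `C[N+:8]([B-:4](F)(F)[CH2:3][C:7](c1c(F)c(F)c(F)c(F)c1F)=[CH2:9])=[CH2:6]>>C[N:8]([B:4](F)F)[CH2:6][CH2:9][C:7](c1c(F)c(F)c(F)c(F)c1F)=[CH2:3]`. As drawn, from left to right, this step is a transfer of the allyl group from boron to the imine carbon within the adduct of an allylborane with an imine, over a ring of six, giving an aminoborane. What does the reactant hold at its reacting atoms? Begin at N8. It carries a methyl group, a single bond to B4 and a double bond to the methylene carbon C6, and it bears the formal positive charge. B4 bears the formal negative charge, and besides N8 it holds two fluorines and the methylene carbon C3. Where is the allyl group? It runs from C3 through C7 to C9: C3 is singly bonded to C7, and C7 is doubly bonded to the methylene end C9. What else sits on that group? C7 carries a pentafluorophenyl group, while C3 and C9 each carry two hydrogens. Which other drawn bonds have to change? C7-C3 rises to a double bond, C9-C7 drops to a single bond, and N8-C6 drops to a single bond. What is new in the product? C6 and C9 now link N8 to C7 through a chain of two methylene carbons, and C3 is now the methylene end of the double bond at C7. B4 now bears N8 and the two fluorines, N8 bears B4, C6 and the methyl group, and neither atom carries a formal charge. Barriers from the reactant at its lowest located minimum, in electronic energy, in the gas phase, on geometries optimised at B3LYP-D3(BJ)/def2-SVP. The path computed for this step runs through the boat saddle point, though the chair is lower in energy. The barrier of this step: 15.4 kcal/mol at B3LYP-D3(BJ)/def2-SVP; 20.0 kcal/mol at ωB97M-V/def2-TZVP; the move, +4.6 kcal/mol. The class's own record, 192 steps computed alike: a median move of +3.8 kcal/mol, eight of ten from +2.8 kcal/mol to +4.7 kcal/mol: this step lies inside that span. Take the barrier at B3LYP-D3(BJ)/def2-SVP of a next step computed alike and add the median of its class; the barrier at ωB97M-V/def2-TZVP should lie within 1.0 kcal/mol of that: for eight of ten or more of the counted steps the allowance was enough. Before anything is added, this step's two barriers stand 4.6 kcal/mol apart; the sum comes to 19.2 kcal/mol with the median, 0.8 kcal/mol away: within the allowance. This step belongs to the 192 steps counted.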